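`CC(=O)c1cc[n:5]cc1.C[C:6](=[O:8])[O:9][OH:2]`

The bonds to be made are N5-O2 and H2-O8, and the bonds to be broken are O2-H2 and O2-O9, in the step `CC(=O)c1cc[n:5]cc1.C[C:6](=[O:8])[O:9][OH:2]>>CC(=O)c1cc[n+:5]([O-:2])cc1.C[C:6]([OH:8])=[O:9]`.

The step drawn here, read from left to right, is an oxidation of a pyridine at nitrogen to its N-oxide by a peracid.

What stands on the left? One molecule is an acetylpyridine, `CC(=O)c1cc[n:5]cc1`, whose ring carries an acetyl group. N5 is its ring nitrogen, neutral as drawn, and the acetyl group stands on the ring carbon opposite it. The other molecule is peracetic acid, `C[C:6](=[O:8])[O:9][OH:2]`. Its carbonyl carbon is C6, its carbonyl oxygen is O8, and the chain from C6 runs through O9 and O2 to H2.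

What stands on the right? One molecule is the pyridine N-oxide `CC(=O)c1cc[n+]([O-])cc1`, which keeps the acetyl group of the left side. The other is acetic acid, `CC(=O)O`.

Where do the formal charges lie? The left side has none. On the right, N5 bears a formal plus charge and O2, bonded to N5 alone, a formal minus charge, and the two charges stand on neighbouring atoms.

What happens at C6? In the acid, C6-O8 drops to a single bond and O9-C6 rises to a double bond. O8 carries the former H2 and is the hydroxyl oxygen of the acid, and O9 is its carbonyl oxygen.

For both reaction energies the reactant side's energy is taken off the product side's: a difference between the separate, relaxed molecules of the two sides; a single level serves throughout, B3LYP-D3(BJ)/def2-SVP in the gas phase, for geometries and harmonic frequencies too; throughout this class two molecules become two others. A correction of +0.6 kcal/mol leads from this step's reaction energy of -28.3 kcal/mol in electronic energy to -27.7 kcal/mol with zero-point energy. Zero-point energy is what vibrations hold even at absolute zero: the correction is the product side's zero-point energy less the reactant side's.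

Class aside, over 2,071 computed steps in which two molecules become two others, none larger than 23 non-hydrogen atoms, the corrections have their median at +1.2 kcal/mol; -0.2 kcal/mol to +1.8 kcal/mol holds four in five; where no class is known, add 1.2 kcal/mol to the electronic reaction energy and keep a margin of 1.4 kcal/mol. A step run backwards has the opposite correction, though, so that estimate holds only for steps like those counted. +0.6 kcal/mol is the median correction of 58 counted steps of this one class; four in five of them lie from +0.5 kcal/mol to +0.7 kcal/mol; the step told here stands inside that range. Knowing the class sharpens the estimate: add 0.6 kcal/mol to the electronic reaction energy of a further step to reach the one with zero-point energy, margin 0.1 kcal/mol, that range's farthest reach from its median; what the margin covers is the correction's spread, not the error of a reaction energy.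

This step by the coarser rule: -27.1 kcal/mol, against -27.7 kcal/mol from the calculation, a gap of 0.6 kcal/mol, inside that rule's margin of 1.4 kcal/mol. The class's rule on this step: -28.3 kcal/mol plus 0.6 kcal/mol gives -27.7 kcal/mol, which is the computed value to the tenth; of the two the class's rule lands nearer.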